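`O=[C:7]=[C:9](F)F.CC(C)(C)[C:5]#[C:1]C`

A tert-butyl group on C5, a methyl group on C1, two fluorine atoms on C9 and a carbonyl oxygen on C7: these are the groups on the reacting atoms of `O=[C:7]=[C:9](F)F.CC(C)(C)[C:5]#[C:1]C>>CC(C)(C)[C:5]1=[C:1](C)[C:9](F)(F)[C:7]1=O`. The step drawn here, read from left to right, is a [2+2] cycloaddition of a ketene with an alkyne to a cyclobutenone. Partner A is `O=[C:7]=[C:9](F)F`, which bears C7 and C9, and partner B is `C[C:1]#[C:5]C(C)(C)C`, which bears C1 and C5.

Two new bonds are drawn, C9-C1 and C7-C5. The drawing also fixes the orientation of the partners: C5 joins C7 and C1 joins C9, which places the tert-butyl group next to the carbonyl carbon and the methyl group next to the carbon with two fluorine atoms. C9-C7, drawn double in partner A, drops to a single bond in the product. C5-C1 is drawn triple in partner B and double in the product. The product holds a four-membered ring. Several matters remain open. Do the two new bonds develop at one pace? Which partner gives electrons to the other? Is there an intermediate on the way, and how high is the climb?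

The charges are IAO charges and the bond orders are of Wiberg's kind, in the IAO basis, at B3LYP-D3(BJ)/def2-SVP. The optimised saddle point, with a single imaginary frequency of 243i cm-1, shows C9-C1 at 2.75 Å and C7-C5 at 1.97 Å at the transition state. In the product, the same two bonds stand as C9-C1 at 1.52 Å at the product end of the path and C7-C5 at 1.50 Å. How far has each new bond come? The calculation assigns C9-C1 with a bond order of 0.06 at the transition state and C7-C5 with a bond order of 0.33. Expressed as progress, C9-C1 stands at 6% of its change in bond order, and C7-C5 stands at 31% of its change in bond order. In the motion across the saddle point, of the stretching of the two forming bonds in the imaginary mode, C7-C5 makes up 94%. Along the path C7-C5 changes before C9-C1. The multiple bonds of the partners appear at this point as C9-C7 with a bond order of 1.50 at the transition state and C5-C1 with a bond order of 2.40.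

Is there an intermediate between the partners and the product? The path runs in two stages through a single transition state, with no minimum between them. Where between the two ends does the saddle point lie? The transition state is early, and the two forming bonds have made 19% of their change in bond order on average at the transition state.

Now the direction of electron flow, for which the frontier orbitals offer one measure: the gap from the HOMO of partner A to the LUMO of partner B at B3LYP-D3(BJ)/def2-SVP, 8.0 eV, is larger than the gap from the HOMO of partner B to the LUMO of partner A at B3LYP-D3(BJ)/def2-SVP, 4.0 eV. The atoms of C7-C5 offer a second measure. On partner A, the path takes C7 with a charge of 0.33 e at the reactant end of the path to C7 with a charge of 0.26 e at the transition state. On partner B, it takes C5 with a charge of -0.07 e at the reactant end of the path to C5 with a charge of 0.00 e at the transition state.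

How high is the climb to this saddle point? What follows is electronic energy at ωB97M-V/def2-TZVP on geometries from B3LYP-D3(BJ)/def2-SVP in the gas phase, with each barrier counted from the complex of the two partners, wherever nothing else is named. The calculation gives a barrier of 5.9 kcal/mol at ωB97M-V/def2-TZVP//B3LYP-D3(BJ)/def2-SVP in the gas phase, in electronic energy, above the complex of the two partners. Where does the step end? The path closes with a -71.9 kcal/mol reaction energy at ωB97M-V/def2-TZVP//B3LYP-D3(BJ)/def2-SVP in the gas phase, in electronic energy, between the minima at the two ends of the path.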